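How far along its path does the saddle point lie in the step `CC(=O)[N-:3][N+:8](C)=[CH2:1].CS[C:6]#[CH:5]>>CS[C:6]1=[CH:5][N:3](C(C)=O)[N:8](C)[CH2:1]1`, and where does that stand among steps of its kind?

Let us begin with the bonds that have to be made and changed. C1-C6 forms, and N3-C5 forms: these are the two new bonds, and both link one molecule to the other. C1-N8 drops to a single bond. C6-C5 goes from the triple bond of the alkyne to the double bond of the product. All the atoms of both molecules reappear in the product.

As drawn, from left to right, this step is a 1,3-dipolar cycloaddition of an azomethine imine to an alkyne.

Take the three-atom unit in `[CH2:1]=[N+:8](C)[N-:3]C(C)=O` to start with. Its chain runs C1, N8, N3. C1 is a methylene end, carrying two hydrogens and double-bonded to N8. N8 bears the formal plus charge and a methyl group. N3, bonded to N8, bears the formal minus charge and an acetyl group, whose carbonyl carbon is bonded directly to N3.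

Now the other molecule. The alkyne `[CH:5]#[C:6]SC` is terminal: C5 carries one hydrogen, and C6 carries a sulfur atom, which in turn holds a methyl group. The labels tell us how the two molecules are joined as drawn. The methylene carbon C1 bonds to C6, the carbon bearing sulfur, and the acetyl-bearing nitrogen N3 bonds to C5, the carbon bearing hydrogen. Three of the four atoms that gain a new bond are carbons, and the fourth is N3.

The product `CS[C:6]1=[CH:5][N:3](C(C)=O)[N:8](C)[CH2:1]1` holds a five-membered ring. Going round it from the methylene carbon, we meet C1, C6, C5, N3, N8, and then C1 again. The two nitrogens are neighbours in the ring, just as they were neighbours in the open chain. Both formal charges are gone. N3 keeps its acetyl group and N8 its methyl group. C1 keeps its two hydrogens and now has single bonds to N8 and C6. C6 keeps the methylthio group, C5 keeps its hydrogen, and the ring's double bond joins these two carbons.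

Energies are electronic, at B3LYP-D3(BJ)/def2-SVP in the gas phase, counted from the complex of the two partners; how far a bond has come means the share made of its change in Wiberg bond order between the path's two ends. The barrier comes to 7.0 kcal/mol, the reaction energy to -61.2 kcal/mol. The saddle point has C1-C6 at 2.38 Å (bond order 0.23) and N3-C5 at 2.22 Å (bond order 0.27). At the saddle point the two forming bonds have come 24% of their way on the mean; its class, 57 steps computed alike, has a median of 24%, with eight of ten from 23% to 26%: this step lies at that median. These steps split at their median reaction energy, -58.7 kcal/mol: the more downhill half has its saddle points at a median of 24%, the other half at 25%: within a point of each other: in this class the two halves do not part; this step is of the more downhill half. Three classes, computed alike and ordered by their median reaction energies, each with that median and, behind it, the median of how far the bonds have come at its saddle points: this step's own class, 57 steps: -58.7 kcal/mol, 24%; 657 steps of the kind a 1,3-dipolar cycloaddition of a diazo compound to an alkene: -23.3 kcal/mol, 34%; 58 steps of the kind a 1,5-electrocyclisation of a vinyldiazo compound to a 3H-pyrazole: -2.4 kcal/mol, 41%. Eight of ten or more of the steps of this step's class keep within 2 points of its median; allow for as much on a next step of the class. At the more reliable ωB97M-V/def2-TZVP the median reaction energy for the 1,3-dipolar cycloaddition of a diazo compound to an alkene would be about -31 kcal/mol in place of -23.3 kcal/mol. At ωB97M-V/def2-TZVP the median reaction energy for the 1,5-electrocyclisation of a vinyldiazo compound to a 3H-pyrazole would be about -9 kcal/mol in place of -2.4 kcal/mol.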